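Question: for the fragmentation of `[H]/N=C(/OC)OC#N` into `[C-]#[N+]OC` and `N=C=O`, how does the computed barrier depend on the level at which the energy of the saddle point is evaluated?

Answer. Begin with the bonds, using the labelled reaction `[H]/N=[C:1](\[O:4][C:2]#[N:7])[O:8]C>>C[O:8][N+:7]#[C-:2].N=[C:1]=[O:4]`. O8-N7 forms. O4-C2 breaks, and C1-O8 breaks as well. C1-O4 rises to a double bond. In the reactant, C1 is the central carbon: it carries the imine nitrogen, the methoxy oxygen O8 and the oxygen O4, and O4 in turn holds the cyano group made of C2 and N7. The methoxy oxygen therefore has to let go of the central carbon and attach itself to the nitrogen end of the cyano group, while the cyano carbon is released from O4. What remains around C1 is the cumulated fragment `N=C=O`; the methoxy group and the two cyano atoms leave as `[C-:2]#[N+:7][O:8]C`, drawn with a positive formal charge on N7 and a negative one on C2.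

The structures tell which bonds change, but they carry no energy. How high is the saddle point of this step above the reactant minimum? And what happens to that number when the energy is evaluated again at other levels on the same set of optimised structures? A convention is needed before any energy appears: the level is B3LYP-D3(BJ)/def2-SVP in the gas phase and the energies are given in electronic energy, unless something else is named; a barrier is counted from the minimum at the reactant end of the path. The saddle point and the minima on both sides of it were optimised at that level, and each of the remaining levels enters as a single point on those structures.

The shifts come before the barriers. For the Minnesota level with the triple-zeta basis, in electronic energy in the gas phase, the change from B3LYP-D3(BJ)/def2-SVP to M06-2X/def2-TZVP//B3LYP-D3(BJ)/def2-SVP raises the barrier, counted from the minimum at the reactant end of the path, by 3.9 kcal/mol. For the range-separated level with the same basis, in electronic energy in the gas phase, the change from B3LYP-D3(BJ)/def2-SVP to ωB97M-V/def2-TZVP//B3LYP-D3(BJ)/def2-SVP lowers the barrier, counted from the minimum at the reactant end of the path, by 1.2 kcal/mol.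

Now the barriers themselves. In the calculation, on the geometries optimised at B3LYP-D3(BJ)/def2-SVP, the saddle point's and those of the minima on both sides, the barrier in electronic energy above the minimum at the reactant end of the path in the gas phase comes to 91.2 kcal/mol at B3LYP-D3(BJ)/def2-SVP, 92.2 kcal/mol at B3LYP/def2-SVP, 95.1 kcal/mol at M06-2X/def2-TZVP and 90.0 kcal/mol at ωB97M-V/def2-TZVP.

The reaction energy is a separate question: where does the product minimum lie relative to the reactant minimum? The geometry's own level yields a reaction energy in electronic energy between the minima at the two ends of the path at B3LYP-D3(BJ)/def2-SVP in the gas phase that comes to 50.8 kcal/mol. The same functional taken with the dispersion term left out has a reaction energy in electronic energy between the minima at the two ends of the path at B3LYP/def2-SVP//B3LYP-D3(BJ)/def2-SVP in the gas phase that comes to 50.3 kcal/mol. The third level returns a reaction energy in electronic energy between the minima at the two ends of the path at M06-2X/def2-TZVP//B3LYP-D3(BJ)/def2-SVP in the gas phase that comes to 52.3 kcal/mol. The fourth level completes the set with a reaction energy in electronic energy between the minima at the two ends of the path at ωB97M-V/def2-TZVP//B3LYP-D3(BJ)/def2-SVP in the gas phase that comes to 50.4 kcal/mol.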